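`n1(C)cc(cn1)-c1nc(N2C[CH2:2][N:3]([C@H:7](C)C2)[C:4]([CH2:1][CH3:5])=[O:6])c(cn1)C#N`

Oxygen O6 and the ethyl group, C1 with its methyl C5, hang on the carbonyl carbon C4; at the other end of the bond, the ring nitrogen N3 carries the ring methylene C2 and the ring carbon C7, which bears a methyl group. A student asks: what does it cost to swing that acyl group round on its ring? Here is the molecule: `n1(C)cc(cn1)-c1nc(N2C[CH2:2][N:3]([C@H:7](C)C2)[C:4]([CH2:1][CH3:5])=[O:6])c(cn1)C#N`

The moving part is C4-N3, the bond from the carbonyl carbon to the nitrogen of the piperazine ring. No bond forms or breaks: this is a turn about the carbon-nitrogen bond of a tertiary amide. The other ring nitrogen carries a pyrimidine with a nitrile, and that pyrimidine holds a methyl-bearing pyrazole; all of this sits well away from C4-N3. Both energies and geometries stem from a neural network potential named OrbMol v2.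

A forecaster was given a note on the starting form, the drawing and the kind of step, and no number. The forecaster read an ordinary tertiary amide, where twisting the bond would break the overlap between the nitrogen lone pair and the carbonyl, and judged that the gas phase offered nothing to stabilise the polar planar form, leaving the usual full price of a dialkyl amide. The ethyl group and the branched carbon C7 seemed to crowd the planar form somewhat, which would lift the start and trim the barrier a little, while the distant cyanopyrimidine pulled on the other ring nitrogen and had little say at N3. The methyl on C7 was placed axial in both forms, with the hydrogen of C7 in the amide plane. The forecaster had C7 facing the ethyl methylene C1 at the start and facing O6 at the end, which looked a touch easier on sterics as the busier carbon left the ethyl group, though the axial methyl kept the gain to a sliver. At the saddle, with the lone pair no longer donating, the forecaster pictured C4-N3 stretching toward a single bond.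

Now for what the calculation found. Barriers start from the first minimum, in gas-phase electronic energy. On that scale the acyl group crosses a 7.3 kcal/mol barrier. The path was followed from one initial conformer. Counted from the start, the final form is 1.2 kcal/mol lower, which leaves 8.5 kcal/mol for the reverse step.

Follow the atoms next. The side of O6 is held by C2 at the outset and by C7 at the finish. Picture the carbonyl swinging past the ring atoms: the dihedral angle O6-C4-N3-C2 is about 10° at the outset, 57° at the top and about 145° at the finish, and the torsion O6-C4-N3-C7 is about 155° at the outset, -65° at the top and about 0° at the finish. At the top C2 and C7 straddle the carbonyl plane and lean toward O6. Look now at the bonds around the carbonyl carbon. C4-N3 measures 1.45 Å at the top, against 1.38 Å at the outset and 1.39 Å at the finish. C4-O6 passes from 1.22 Å at the outset to 1.20 Å at the top and to 1.22 Å at the finish, and at the outset C4-C1 is 1.52 Å, at the top 1.50 Å, at the finish 1.52 Å. The nitrogen takes part too: the total of the bond angles around N3 moves from 352° through about 330° at the top to 349°. The ethyl group joins in as well: the torsion angle C5-C1-C4-O6 reads -114° at the top, against about 5° at the outset and about 115° at the finish, and a turn about C1-C4 comes with the motion.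

OrbMol v2 imitates ωB97M-V in def2-TZVPD. Every figure here carries that pedigree. Just one of the two paths over the top was followed. Now the forecast gets its verdicts, taken in turn. The guess for the barrier, 15.5 kcal/mol, ended up 8.2 kcal/mol too high. The guess for the end minus the start, -0.3 kcal/mol, lay 0.9 kcal/mol too high. For the axis at the saddle point the guess, 1.45 Å, equals what was computed.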